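`COc1cccc([C:2](=O)[O:4][N-:3][C:7](=O)[CH3:1])c1`

In the reactant, N3 carries the formal negative charge and has two neighbours. One is C7, the carbonyl carbon of an acetyl group whose methyl carbon is C1. The other is O4, which is bonded in turn to C2, the carbonyl carbon of a benzoyl group with a methoxy group in the meta position of the ring. The step as drawn is `COc1cccc([C:2](=O)[O:4][N-:3][C:7](=O)[CH3:1])c1>>COc1cccc([C:2](=O)[O-:4])c1.O=[C:7]=[N:3][CH3:1]`. As drawn, from left to right, this step is a Lossen rearrangement of an O-acyl hydroxamate anion to an isocyanate and a carboxylate ion. Comparing the two sides, C1-N3 forms, while C1-C7 and N3-O4 break, and C7-N3 rises to a double bond. The methyl group thus moves from C7 to N3, and O4 leaves with the benzoyl part as a carboxylate. Three questions are open. Does an intermediate lie on the way? How far has each bond come at the saddle point? In what sequence do the bonds change?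

The path has a single stage. The saddle point has lengths of 2.02 Å for C1-N3 and 1.71 Å for C1-C7 and 2.20 Å for N3-O4 at the transition state. For the two breaking bonds, the starting lengths are C1-C7 at 1.52 Å at the reactant end of the path and N3-O4 at 1.45 Å. The new bond has C1-N3 at 1.43 Å at the product end of the path.

Here, by bond order is meant the Wiberg bond order in the IAO basis, by charge the IAO charge. N3-O4 has covered 76% of the way to its product bond order at the transition state, and C1-C7 has covered 41% of the way to its product bond order. C1-N3 has covered 33% of the way to its product bond order. As for the sequence, along the path C1-N3 lags behind N3-O4, and along the path N3-O4 changes before C1-C7. The two remaining bonds at the saddle point show a bond order of 1.73 for C7-N3 at the transition state and a bond order of 1.40 for C2-O4. Where does the charge go as the bond to oxygen opens? The calculation assigns a charge of -0.28 e on O4 at the reactant end of the path and a charge of -0.59 e on O4 at the transition state. Beside these stand a charge of -0.41 e on N3 at the reactant end of the path and a charge of -0.29 e on N3 at the transition state. Where between reactant and product does the saddle point lie? The three forming and breaking bonds have made 50% of their change in bond order on average, and the transition state is central.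

How high is the climb, and where does the step end? What follows is electronic energy at B3LYP-D3(BJ)/ma-def2-SVP (with p functions on hydrogen) in a conductor-like polarizable continuum model of water wherever nothing else is named, with each barrier counted from the minimum at the reactant end of the path; the geometries were optimised in that medium too. In the calculation, the barrier in electronic energy above the minimum at the reactant end of the path in a conductor-like polarizable continuum model of water, always with the saddle point and the minima on both sides as optimised at B3LYP-D3(BJ)/ma-def2-SVP (with p functions on hydrogen), comes to 28.0 kcal/mol at B3LYP-D3(BJ)/ma-def2-SVP (with p functions on hydrogen), 24.6 kcal/mol at B3LYP-D3(BJ)/def2-TZVP, 28.7 kcal/mol at PBE0-D3(BJ)/def2-TZVP and 29.1 kcal/mol at ωB97M-V/def2-TZVP. The step closes with a reaction energy of -35.3 kcal/mol in electronic energy between the minima at the two ends of the path at B3LYP-D3(BJ)/ma-def2-SVP (with p functions on hydrogen) in a conductor-like polarizable continuum model of water.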